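A: What actually happens to the ring in `Fc1ccccc1[C@@H:2]1[CH2:4][C:1](c2ccccc2)=[N:5]1>>Fc1ccccc1/[CH:2]=[N:5]\[C:1](c1ccccc1)=[CH2:4]`, and what does it cost?

B: Which bond has to give way for this ring to open? Let us begin with the drawing, one atom at a time. The reactant holds a four-membered ring made of C2, C4, C1 and N5. C4 is a methylene joined to both C1 and C2. C2 carries a hydrogen and a phenyl ring with a fluorine beside the point of attachment. C1 carries a plain phenyl group and a double bond to N5. Now read across to the product: the ring is gone, and an open chain runs from C2 through N5 and C1 to C4. C4-C2 breaks. C1-N5 drops to a single bond, N5-C2 rises to a double bond, and C4-C1 rises to a double bond. No two atoms that were apart become bonded.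

The step drawn here, read from left to right, is a four-electron ring opening of a 1-azetine.

That leaves several open questions. How far do C4 and C2 part at the saddle point? Do the other three bonds move along with the breaking one? Does either end of the breaking bond take up charge?

Take the distance. The calculation has a C4-C2 distance of 1.57 Å at the reactant end of the path, and then a C4-C2 distance of 2.17 Å at the transition state.

To see how far each bond has come, we need bond orders. By bond order is meant the Wiberg bond order in the IAO basis, by charge the IAO charge, at B3LYP-D3(BJ)/def2-SVP. The breaking bond stands at a C4-C2 bond order of 0.52 at the transition state, and C4-C2 has made 48% of its change in bond order. Its neighbours in the ring show an N5-C2 bond order of 1.32, a C4-C1 bond order of 1.29 and a C1-N5 bond order of 1.50.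

Where does that put the saddle point between reactant and product? This is a central transition state, and along the path the bonds change in one stage.

Now the charges on the two carbons that part. The computed values are -0.29 e on C4 at the reactant end of the path and -0.34 e on C4 at the transition state. At the other end of the bond they are 0.02 e on C2 at the reactant end of the path and 0.06 e on C2 at the transition state.

Next comes your question of cost. Energies are given in free energy (low modes after Grimme, 1 atm) at ωB97M-V/def2-TZVP//B3LYP-D3(BJ)/def2-SVP in the gas phase, unless something else is named, and a barrier is counted from the minimum at the reactant end of the path. How high is the climb, and how does it look across several functionals? With the saddle point and the minima on both sides kept as optimised at B3LYP-D3(BJ)/def2-SVP, the barrier in free energy (low modes after Grimme, 1 atm) above the minimum at the reactant end of the path in the gas phase comes to 34.1 kcal/mol at B3LYP-D3(BJ)/def2-SVP, 34.2 kcal/mol at B3LYP-D3(BJ)/6-31G(d), 32.7 kcal/mol at B3LYP-D3(BJ)/def2-TZVP, 38.1 kcal/mol at M06-2X/def2-TZVP and 38.7 kcal/mol at ωB97M-V/def2-TZVP.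

Where does the step end? The open chain comes out with a reaction energy of 2.2 kcal/mol in free energy (low modes after Grimme, 1 atm) between the minima at the two ends of the path at ωB97M-V/def2-TZVP//B3LYP-D3(BJ)/def2-SVP in the gas phase.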